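Bonds to make and break, on the labels of `C[N:3](C)[CH:1](N)/[CH:4]=[N:9]\O>>C[N:3](C)[CH:4]1[N:9](O)[CH:1]1N`: N3-C4 and C1-N9 form, C1-N3 breaks. In this step two carbon-nitrogen bonds form, a carbon-nitrogen bond breaks and a carbon-nitrogen double bond becomes a single bond; the steps of its class, steps that start from one molecule, taken from a public data set and computed anew, all share this pattern of bonds between the same elements. The sorting looks at the changing bonds and at which of them share an atom, at nothing beyond in the molecule; the members hold up to 10 non-hydrogen atoms.

Reactant: an open chain of two carbons with an oxime at one end. C4 is the oxime carbon, carrying one hydrogen and joined to C1, with its double bond to N9; N9 carries a hydroxyl group. C1 is a saturated carbon with one hydrogen and two nitrogens on it: a primary amino group and N3. N3 is the nitrogen of a dimethylamino group, a tertiary amine nitrogen whose three substituents are two methyl groups and C1. Neither side of the drawing has a formal charge. Note to self on the changes: C1-N3 breaks and N3-C4 forms, which moves the dimethylamino group over to the other carbon. C1-N9 forms in its place on C1, and C4-N9 drops to a single bond. The product is an isomer of the reactant, an aziridine. Its new ring has three atoms, C1, C4 and N9; N9 bears the hydroxyl group, C4 the dimethylamino group and one hydrogen, C1 the primary amino group and one hydrogen.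

Measured from the minimum at the reactant end of the path, the two barriers share one level, B3LYP-D3(BJ)/def2-SVP in the gas phase, which also gave geometries and harmonic frequencies; in this class one molecule passes through the saddle point. The energy that vibrations keep at absolute zero, the zero-point energy, differs between starting point and saddle point: that difference is added to the electronic barrier. This step's barrier: 55.6 kcal/mol in electronic energy, 52.7 kcal/mol with zero-point energy; the correction is -2.9 kcal/mol. 97 steps counted for the class: a median correction of -1.9 kcal/mol, four in five between -3.4 kcal/mol and -1.0 kcal/mol; this step's correction lies inside that range. With only the electronic barrier of a further step in hand: take off 1.9 kcal/mol, keep 1.5 kcal/mol as margin; at least four of five counted steps lay inside. 55.6 kcal/mol less 1.9 kcal/mol leaves 53.7 kcal/mol; computed: 52.7 kcal/mol; the gap, 1.0 kcal/mol, lies inside the margin.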